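Here on the board is what the forecaster saw: `CN(C)C(=O)C[N@H+:9](Cc1ccc(OCc2cccc(Cl)c2)cc1)[C@:8](Oc1ccccc1)(OC(C)(C)C)[O-:1].[O:6]=[c:11]1[nH:5]cccc1>>O=C(N(C)C)C[N:9](Cc1ccc(OCc2cc(Cl)ccc2)cc1)[C@@:8](OC(C)(C)C)(Oc1ccccc1)[OH:1].[OH:6][c:11]1[n:5]cccc1`. The forecaster thought at once of the pyridone as a shuttle that works with both ends. Its ring nitrogen would hand H5 to O1, while its oxygen O6 would take H9 from N9.

Let us read what is drawn. On the left, C8 bears N9, O1 and the oxygens of a phenoxy and a tert-butoxy group. N9 bears H9 and a formal positive charge, and O1 bears a formal negative charge. In the pyridone, H5 stands on N5, and O6 is double-bonded to C11. On the right, O1 bears the former H5, N9 is neutral, and O6 bears the former H9 in a hydroxypyridine. Two bonds form, O1-H5 and H9-O6, and two break, N9-H9 and N5-H5. What happens here is a proton relay through 2-pyridone which converts a zwitterionic tetrahedral adduct into the neutral form.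

How high should the barrier be? The forecaster reasoned that in the gas phase an alkoxide next to an ammonium would be very high in energy. It concluded that cancelling the two charges should release a great deal of energy. It expected a very low barrier from that. It judged that the free-energy correction would change the barrier very little.

And what of the two protons that leave? The forecaster argued that the alkoxide was by far the strongest base present. It expected N5-H5 to be stretched well beyond a normal bond at the transition state. It reasoned that O6 would become a good acceptor only once N5 had lost its proton. N9-H9 should therefore be only moderately stretched.

Let us turn to the calculation. Both energies and geometries were obtained with OrbMol v2 (a neural network potential). Gas-phase free energy (low modes after Grimme, at 298 K and 1 atm) is meant, measured from the path's first minimum; at the start of the path the molecules form one complex.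

We begin with the height. The step has a 5.0 kcal/mol barrier. The blind forecast of 2.0 kcal/mol for the barrier proved 3.0 kcal/mol too low. Next to that barrier we write a 3.0 kcal/mol reaction energy from start to end of the path, where the products stay together as one complex. At this level the step runs uphill from complex to complex, so the forecast of a large release of energy did not hold. Just one starting conformer and arrangement of the partners was followed.

Now for the bonds themselves. Bond orders are of Wiberg's kind, taken from GFN2-xTB.

We take the ammonium side of the board. For this proton we write down an N9-H9 distance of 1.04 Å in the path's first minimum and an N9-H9 distance of 1.22 Å at the saddle. The forecast of 1.12 Å for N9-H9 turned out 0.10 Å too short. Beside that length we note N9-H9 with a bond order of 0.52.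

Around the two oxygens that receive a proton, the saddle point has O1-H5 of length 1.04 Å at the transition state and an H9-O6 distance of 1.29 Å at the saddle. For comparison we put up an O1-H5 distance of 1.00 Å at the path's end and an H9-O6 distance of 0.99 Å at the end of the path. In bond orders, the same picture carries O1-H5 with a bond order of 0.69 at the saddle and H9-O6 with a bond order of 0.36. Among the bonds between heavy atoms, we note C8-O1 with a bond order of 1.06 and O6-C11 with a bond order of 1.30.

That leaves the ring nitrogen of the pyridone. Here we write N5-H5 with a bond order of 0.17. For the length, our board carries N5-H5 measuring 1.04 Å at the reactant end and an N5-H5 distance of 1.57 Å at the saddle. The forecast of 1.25 Å for N5-H5 lay 0.32 Å too short. The potential mimics ωB97M-V/def2-TZVPD. To agree with DFT on similar steps, the energy of the saddle point was lowered by three tenths of a kcal/mol.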